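What has to be known about a cyano group that moves across a ring? Begin at the reactant end, where every bond still stands as drawn. The reactant is `C[C-:1]1C[C@:5](C)([C:4]#N)[N:7]=[O+:9]1`, a ring of five atoms. In it C1 carries a methyl group and a formal negative charge, and it is bonded to O9, which carries the formal positive charge. A methylene group links C1 to C5. C5 holds a methyl group, the cyano carbon C4 and the ring nitrogen N7. The product is `C[C:1]1([C:4]#N)C[C:5](C)=[N:7][O:9]1`, again a ring of five atoms, now drawn free of formal charges, with the cyano group on C1.

Reading one structure against the other gives the list of changes. C1-C4 forms. C5-C4 breaks. C5-N7, drawn single in the reactant, rises to a double bond in the product, and N7-O9 drops from a double to a single bond. The atoms C1, C4 and C5 and the methylene carbon between C1 and C5 close a ring of four atoms at the transition state.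

Three questions are open. Where do the atoms stand near the start of the stretch in which the bonds change? How high is the barrier, and where on the path does the transition state lie? Do the bonds change in one go or in separate episodes?

Two conventions must be fixed so that the numbers can be read. As to bonding, bond orders are Wiberg bond orders in the IAO basis. As to energy, energies are given in electronic energy at B3LYP-D3(BJ)/def2-SVP in the gas phase, unless something else is named, and a barrier is counted from the minimum at the reactant end of the path.

Now the start of the stretch. The thing to look at is the cyano carbon C4 and its distances to its two possible partners, C5 and C1. The calculation gives that 4% into the stretch of the path in which the bonds change, the electronic energy at B3LYP-D3(BJ)/def2-SVP in the gas phase stands at 9.5 kcal/mol above the minimum at the reactant end of the path; C1-C4 is 2.46 Å long (bond order 0.07), C5-C4 is 1.56 Å long (0.91).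

Next, the top of the path. How high is it? The calculation gives a barrier of 19.1 kcal/mol in electronic energy above the minimum at the reactant end of the path at B3LYP-D3(BJ)/def2-SVP in the gas phase. A second treatment on the same geometries yields a barrier of 16.4 kcal/mol in electronic energy above the minimum at the reactant end of the path at ωB97M-V/def2-TZVP//B3LYP-D3(BJ)/def2-SVP in the gas phase. And where is this summit? According to the calculation, the transition state lies at 35% of the stretch of the path in which the bonds change. How is that position to be judged? The calculation's answer is that judged by how far the bond changes have come, the transition state is early.

What of the manner of the change? Here the calculation finds that along the path the bonds change in one stage. For each of the two bonds to C4 a midpoint can also be given: C5-C4 is half changed at 40% of the stretch of the path in which the bonds change, and C1-C4 is half changed at 49% of that stretch.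

What remains is the product end. The same two distances from C4 are the thing to inspect, along with the energy. In the calculation, 99% into the stretch of the path in which the bonds change, the electronic energy at B3LYP-D3(BJ)/def2-SVP in the gas phase stands at -24.2 kcal/mol above the minimum at the reactant end of the path; C1-C4 is 1.60 Å long (bond order 0.92), C5-C4 is 2.45 Å long (0.03).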